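Let us begin with the bonds you have to make and the bonds you have to change, and here they are in one line: `CC(=O)[C:8]#[N+:1][N-:5]C.C[C:9]#[C:2]Br>>CC(=O)[c:8]1[n:1][n:5](C)[c:2](Br)[c:9]1C`. The step drawn here, read from left to right, is a 1,3-dipolar cycloaddition of a nitrile imine to an alkyne.

Count with me. Two bonds form: C8-C9 and N5-C2. Does anything break outright? No. Every pair of atoms joined in a reactant stays joined in the product. What changes besides the two new bonds? Look at the two triple bonds. C8-N1 is drawn as a triple bond in the reactant, and C9-C2 is drawn as a triple bond in the other reactant. In the product, both stand as bonds of the new ring. N1 and N5 stay bonded to each other throughout, and the calculation will speak for that link in its bond orders, which the drawing need not show.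

Now take the molecules one at a time. What is the left-hand partner? It is the nitrile imine `CC(=O)[C:8]#[N+:1][N-:5]C`, a chain of three reacting atoms, C8, N1 and N5. N1 is drawn with a formal plus charge and N5 with a formal minus charge. What hangs on the ends of that chain? C8 carries an acetyl group, with its carbonyl right next to the reacting carbon, and N5 carries a methyl group.

And the right-hand partner? It is the alkyne `C[C:9]#[C:2]Br`, with two reacting atoms, C9 and C2. The two ends differ: C9 carries a methyl group and C2 carries a bromine atom.

Which end goes where? Read it off the labels. C9, with its methyl group, joins C8, the carbon with the acetyl group. C2, with its bromine, joins N5, the nitrogen with the methyl group. All four substituents stay in place in the product `CC(=O)[c:8]1[n:1][n:5](C)[c:2](Br)[c:9]1C`. Walk around its ring and you meet C8, N1, N5, C2 and C9, and then you are back at C8. The two nitrogens stand side by side, and each of the four groups sits where the reactants had it.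

At the saddle point, these five reacting atoms form a ring of five atoms, with C8-C9 and N5-C2 both on their way.

Counted from the complex of the two partners, the energies are electronic, at B3LYP-D3(BJ)/def2-SVP in the gas phase; how far a bond has come is measured by the share made of its change in Wiberg bond order from end to end of the path. The barrier comes to 11.8 kcal/mol, the reaction energy to -109.9 kcal/mol. At the saddle point C8-C9 measures 2.39 Å (bond order 0.20) and N5-C2 measures 2.42 Å (bond order 0.17). 15%: so far, on the mean, the two forming bonds have come at the saddle point; over 149 steps of the class, computed alike, the median is 15%, and the middle eight tenths run from 13% to 17%: this step lies inside that span. Halved at the median of their reaction energies, -107.9 kcal/mol, these steps show a median of 14% at the saddle points of the more downhill half and of 16% in the other half: 2 points apart, the more downhill half the less far along, but step by step the tie is weak (a correlation of +0.44 between reaction energy and progress; under +0.50): in this class the two halves do not part clearly; this step is of the more downhill half. Three classes, computed alike and ordered by their median reaction energies, each with that median and, behind it, the median of how far the bonds have come at its saddle points: this step's class, 149 steps: -107.9 kcal/mol, 15%; a propargyl Claisen-type [3,3]-sigmatropic rearrangement to an allene, 120 steps: -24.9 kcal/mol, 38%; a Nazarov cyclisation, 34 steps: -2.8 kcal/mol, 45%. In this step's class the bonds have come within 2 points of the class's median in eight of ten or more of the steps: so much to allow for on a next step of the class.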